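Start with what sits on the reacting atoms, because you can read all of it off the drawing. Here is the step: `CC[C:4]#[N+:5][N-:3]C.CC[C:9]#[CH:2]>>CC[c:4]1[n:5][n:3](C)[c:9](CC)[cH:2]1`. In `CC[C:4]#[N+:5][N-:3]C`, C4 carries an ethyl group, N3 carries a methyl group, and N5 between them carries no group. In `[CH:2]#[C:9]CC`, C9 carries an ethyl group and C2 carries a hydrogen. Which bonds must form? Two of them, C4-C2 and N3-C9, and these close a ring of five atoms: C4, N5, N3, C9 and C2.

The step drawn here, read from left to right, is a 1,3-dipolar cycloaddition of a nitrile imine to an alkyne.

What would a forecaster make of these structures? The forecaster reasoned that this dipole is reactive and that its frontier orbitals lie close to those of a simple alkyne, so the barrier should be low. It expected no further electronic push from an alkyne with a plain alkyl group. The forecaster also reasoned that a high-energy dipole with separated formal charges would be consumed. A π bond of each triple bond would give way to a new σ bond, and the new ring would bring extra stabilization, so the reaction energy should be strongly negative.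

Now, how high is the climb? Here the level is ωB97M-V/def2-TZVP//B3LYP-D3(BJ)/def2-SVP in the gas phase, energies are told in electronic energy and a barrier is measured from the separated molecules, save where something else is named. The calculation gives a 7.7 kcal/mol barrier above the separated molecules, in electronic energy at ωB97M-V/def2-TZVP//B3LYP-D3(BJ)/def2-SVP in the gas phase. On the height of the saddle point, the blind forecast of 11.0 kcal/mol for the barrier in electronic energy above the separated molecules at ωB97M-V/def2-TZVP//B3LYP-D3(BJ)/def2-SVP in the gas phase came out 3.3 kcal/mol too high.

What happens when you change the kind of energy? Take zero-point energy and you have an 8.4 kcal/mol barrier above the separated molecules, in electronic energy with zero-point energy at ωB97M-V/def2-TZVP//B3LYP-D3(BJ)/def2-SVP in the gas phase. Enthalpy brings an 8.1 kcal/mol barrier above the separated molecules, in enthalpy at ωB97M-V/def2-TZVP//B3LYP-D3(BJ)/def2-SVP in the gas phase. Turn to free energy and you meet a 20.2 kcal/mol barrier above the separated molecules, in free energy (harmonic, 1 atm) at ωB97M-V/def2-TZVP//B3LYP-D3(BJ)/def2-SVP in the gas phase. Treat the low modes after Grimme and you have a 20.9 kcal/mol barrier above the separated molecules, in free energy (low modes after Grimme, 1 atm) at ωB97M-V/def2-TZVP//B3LYP-D3(BJ)/def2-SVP in the gas phase.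

For dissolved molecules, the standard state of a free energy is the reference concentration at which every species is counted. With that choice, the harmonic treatment gives an 18.3 kcal/mol barrier above the separated molecules, in free energy (harmonic, 1 M) at ωB97M-V/def2-TZVP//B3LYP-D3(BJ)/def2-SVP in the gas phase. The Grimme treatment gives a 19.0 kcal/mol barrier above the separated molecules, in free energy (low modes after Grimme, 1 M) at ωB97M-V/def2-TZVP//B3LYP-D3(BJ)/def2-SVP in the gas phase.

Now keep the geometries and change the method. With the saddle point and the minima on both sides kept as optimised at B3LYP-D3(BJ)/def2-SVP, the barrier in electronic energy above the separated molecules in the gas phase comes to 4.4 kcal/mol at B3LYP-D3(BJ)/def2-SVP, 6.8 kcal/mol at B3LYP-D3(BJ)/def2-TZVP, 9.3 kcal/mol at M06-2X/def2-TZVP and 7.7 kcal/mol at ωB97M-V/def2-TZVP. Take the first step in that series: going from B3LYP-D3(BJ)/def2-SVP to B3LYP-D3(BJ)/def2-TZVP//B3LYP-D3(BJ)/def2-SVP, in electronic energy in the gas phase, raises the barrier, counted from the separated molecules, by 2.4 kcal/mol. The other functional tells you this: going from B3LYP-D3(BJ)/def2-SVP to M06-2X/def2-TZVP//B3LYP-D3(BJ)/def2-SVP, in electronic energy in the gas phase, raises the barrier, counted from the separated molecules, by 4.9 kcal/mol.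

And what does a surrounding continuum do? At B3LYP-D3(BJ)/def2-SVP, in electronic energy, a conductor-like polarizable continuum model of acetonitrile in place of the gas phase raises the barrier, counted from the separated molecules, by 1.9 kcal/mol. With the second model of that solvent, at B3LYP-D3(BJ)/def2-SVP, in electronic energy, the SMD (solvation model based on density) continuum model of acetonitrile in place of the gas phase raises the barrier, counted from the separated molecules, by 1.7 kcal/mol. Next comes the other solvent: at B3LYP-D3(BJ)/def2-SVP, in electronic energy, a conductor-like polarizable continuum model of toluene in place of the gas phase raises the barrier, counted from the separated molecules, by 1.1 kcal/mol. Its second model completes the set: at B3LYP-D3(BJ)/def2-SVP, in electronic energy, the SMD (solvation model based on density) continuum model of toluene in place of the gas phase raises the barrier, counted from the separated molecules, by 1.2 kcal/mol.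

Where does the step lead? The path ends with a reaction energy that comes to -107.3 kcal/mol between the minima at the two ends of the path, in electronic energy at ωB97M-V/def2-TZVP//B3LYP-D3(BJ)/def2-SVP in the gas phase. You also find a reaction energy that comes to -103.8 kcal/mol between the minima at the two ends of the path, in electronic energy at B3LYP-D3(BJ)/def2-SVP in the gas phase. The calculation adds a reaction energy that comes to -112.7 kcal/mol between the separate, relaxed molecules of the two sides, in electronic energy at ωB97M-V/def2-TZVP//B3LYP-D3(BJ)/def2-SVP in the gas phase. The blind forecast of -72.0 kcal/mol for the reaction energy in electronic energy between the separate, relaxed molecules of the two sides at ωB97M-V/def2-TZVP//B3LYP-D3(BJ)/def2-SVP in the gas phase came out 40.7 kcal/mol too high.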